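Which groups sit on the reacting atoms of `CC(=O)O/[CH:2]=[CH:9]/[CH:7]=[CH2:4].C[C:5](c1ccccc1)=[S:6]>>CC(=O)O[C@H:2]1[CH:9]=[CH:7][CH2:4][C@:5](C)(c2ccccc2)[S:6]1`?

The step drawn here, read from left to right, is a hetero-Diels-Alder reaction of a diene with a thiocarbonyl compound.

On the diene `CC(=O)O/[CH:2]=[CH:9]/[CH:7]=[CH2:4]`, the end atom C2 bears an acetoxy group through its oxygen, along with one hydrogen, and the other end atom, C4, is a methylene end. The inner carbons C9 and C7 bear one hydrogen each. In the thiocarbonyl compound `C[C:5](c1ccccc1)=[S:6]`, the carbon C5 carries a methyl group and a phenyl ring and is double-bonded to the sulfur S6.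

Which atoms become joined? The labels pair each end of the diene with one atom of the carbon-sulfur double bond. Two bonds form: C4-C5 and C2-S6.

What becomes of the bonds already drawn between these atoms? C5-S6 drops to a single bond. C4-C7 drops to a single bond, and so does C9-C2. C7-C9 rises to a double bond.

What is new in the product `CC(=O)O[C@H:2]1[CH:9]=[CH:7][CH2:4][C@:5](C)(c2ccccc2)[S:6]1`? It holds a ring of six atoms, five carbons and one sulfur. C2 now bears the acetoxy group, its hydrogen and the ring sulfur. C5 now bears the methyl group, the phenyl ring, the ring sulfur and the methylene carbon C4. Both C2 and C5 are stereocentres as drawn.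

Counted from the separated molecules: electronic energies, gas phase, geometries from B3LYP-D3(BJ)/def2-SVP throughout. From M06-2X/def2-TZVP to ωB97M-V/def2-TZVP this step's barrier goes from 11.8 kcal/mol to 12.2 kcal/mol: by +0.4 kcal/mol. In its class the 148 steps computed alike have a median move of +0.6 kcal/mol; the middle eight tenths reach from -0.5 kcal/mol to +1.2 kcal/mol: this step lies inside that span. In size the class's median move, +0.6 kcal/mol, stays under the allowance, so the allowance matters more; take what M06-2X/def2-TZVP gives for the barrier of a next step computed alike, add the class's median, and the result estimates the ωB97M-V/def2-TZVP barrier within an allowance of 1.1 kcal/mol: among the steps counted the allowance covered eight of ten or more. For this step the sum of 11.8 kcal/mol and the median is 12.4 kcal/mol; the barrier at ωB97M-V/def2-TZVP is 12.2 kcal/mol, 0.2 kcal/mol away, within the allowance; without the median the distance is 0.4 kcal/mol. The 148 steps counted include this step.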